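`C=C[C:2]#[N+:6][O-:8].C/[CH:7]=[N:1]/c1ccc(Cl)cc1>>C=C[C:2]1=[N:6][O:8][C@H:7](C)[N:1]1c1ccc(Cl)cc1`

`C[C:2]#[N+:6][O-:8].C/[CH:7]=[N:1]/c1ccc(Cl)cc1>>C[C:2]1=[N:6][O:8][C@H:7](C)[N:1]1c1ccc(Cl)cc1`

The pair shown is made of two reactions of a single class: from left to right as drawn, a 1,3-dipolar cycloaddition of a nitrile oxide to an imine each time.

The single change between the two structures is the group on C2: a vinyl group in the vinyl member, a methyl group in the methyl member. The left-hand side of each reaction holds two separate molecules. One is the nitrile oxide, an open chain of C2, N6 and O8, drawn with a triple bond C2-N6, a positive charge on N6 and a negative charge on O8. The other is the imine, identical in both members, with a double bond N1-C7, a chlorophenyl ring on N1 and a methyl group on C7. The right-hand side of each reaction holds one molecule, a five-membered ring running C2, N6, O8, C7, N1 and back to C2, drawn without charges. In both members it has two bonds that the left-hand side lacks: C2-N1 forms and O8-C7 forms. Gone are one of the three bonds between C2 and N6, which leaves a double bond there, and the second bond between N1 and C7, which drops to a single bond. The changed group is bonded directly to C2 on both sides, on an atom whose bonds change. On the left-hand side C2 is the end of the open chain; on the right-hand side C2 is the ring atom between N1 and N6, opposite the new bond O8-C7.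

Both reaction energies are defined alike: the difference between the separate, relaxed molecules of the two sides, with the left-hand side subtracted; a difference of 1.0 kcal/mol or less is too close to call; above that, the lower reaction energy is the more negative or less positive one; at neither level is a structure relaxed again: reactants and products stand as optimised at B3LYP-D3(BJ)/def2-SVP; the reaction energies compared are electronic ones, for the gas phase. The vinyl member's reaction energy at B3LYP/def2-SVP amounts to -29.8 kcal/mol, the methyl member's to -31.3 kcal/mol: a difference of 1.5 kcal/mol, and the methyl member lies lower. At B3LYP-D3(BJ)/def2-SVP the reaction energy of the vinyl member is -38.8 kcal/mol and that of the methyl member -39.2 kcal/mol: too close to call, the difference being 0.4 kcal/mol. On paper, the methyl member's reaction forwards and the vinyl member's backwards add up to an exchange, whose energy is the methyl member's reaction energy less the vinyl member's. From B3LYP/def2-SVP to B3LYP-D3(BJ)/def2-SVP, -9.0 kcal/mol is the shift of the vinyl member's reaction energy and -7.9 kcal/mol that of the methyl member's; the difference between the two changes by 1.1 kcal/mol, from -1.5 kcal/mol to -0.4 kcal/mol. Within the class (79 counted pairs from 66 reactions), the median shift of a reaction energy is 7.4 kcal/mol in size, the median change of a difference 1.4 kcal/mol; eight in ten differences change by 2.0 kcal/mol or less; 57 pairs can be ranked at B3LYP/def2-SVP, and at B3LYP-D3(BJ)/def2-SVP the ranking is unchanged in 53, reversed in none and lost, as too close, in 4; this pair is part of that count. If a further pair from the class is to be judged, the difference at B3LYP/def2-SVP is kept as the estimate at B3LYP-D3(BJ)/def2-SVP, with 2.0 kcal/mol either way covering eight cases out of ten; of the 57 ranked pairs the ranking survives in 53; for a single reaction energy the median shift is 7.4 kcal/mol, two times the difference's 1.4 kcal/mol or more; what is measured is the change of level, not the error of either level. For this pair the rule is off by 1.1 kcal/mol, a miss within the 2.0 kcal/mol that covers eight pairs in ten; the ranking that can be given at B3LYP/def2-SVP, with the methyl member lower, is too close to call at B3LYP-D3(BJ)/def2-SVP.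

How often such an estimate holds was counted on some computed cases of the class; for further cases it may hold less often.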